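The step is drawn as `C[C:5](=O)[O:6]/[CH:1]=[N:7]/C1CC1>>C[C:5](=O)[N:7](C1CC1)[CH:1]=[O:6]`. The step drawn here, read from left to right, is a Mumm rearrangement. On the left, C1 carries one hydrogen and is joined to O6 by a single bond and to N7 by a double bond. N7 bears a cyclopropyl group as its other substituent. O6 links C1 to C5, the carbonyl carbon of an acetyl group. On the right, N7 is a neutral nitrogen with three carbon partners: the cyclopropyl group, C5 of the acetyl group, and C1, now a formyl carbon that carries one hydrogen and has O6 as its oxygen. N7-C5 is the new bond, and O6-C5 is lost. C1-O6 rises to a double bond, and C1-N7 drops to a single bond. Reaction energies are differences between the reactant and the product, each at its lowest located minimum; the geometries come from B3LYP-D3(BJ)/def2-SVP and stay the same at both levels; all energies are electronic energies in the gas phase. This step's reaction energy is -14.8 kcal/mol at B3LYP/def2-SVP and -17.6 kcal/mol at B3LYP-D3(BJ)/def2-SVP: a shift of -2.8 kcal/mol. For this class (147 counted steps), the shift has its median at -2.5 kcal/mol; -3.3 kcal/mol to -1.1 kcal/mol holds eight of ten; this step, one of those counted, lies inside that span. Given a further step of the class, the reaction energy at B3LYP-D3(BJ)/def2-SVP is estimated as the one at B3LYP/def2-SVP less 2.5 kcal/mol, give or take 1.4 kcal/mol, as far as that span reaches from the median; that margin is on the change of level alone. This step by the rule: -14.8 kcal/mol less 2.5 kcal/mol comes to -17.3 kcal/mol, where B3LYP-D3(BJ)/def2-SVP gives -17.6 kcal/mol, a gap of 0.3 kcal/mol, inside the margin.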